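`CC(C)(C)O/[CH:4]=[CH:7]\[CH2:9][O:2][CH:6]=[CH2:5]>>CC(C)(C)O[C@@H:4]([CH2:5][CH:6]=[O:2])[CH:7]=[CH2:9]`

`N#CC/[CH:4]=[CH:7]\[CH2:9][O:2][CH:6]=[CH2:5]>>N#CC[C@@H:4]([CH2:5][CH:6]=[O:2])[CH:7]=[CH2:9]`

The two reactions drawn here belong to one class: read from left to right, each is a Claisen-type [3,3]-sigmatropic rearrangement of an allyl vinyl or allyl aryl ether, sulfide or amine.

In the tert-butoxy member and the cyanomethyl member alike, the reacting part is the same chain of six atoms: C5, C6, O2, C9, C7 and C4. Each reactant is an ether. O2 joins a vinyl unit, in which C6 is double-bonded to the terminal C5, to an allyl unit, in which the methylene carbon C9 is bonded to C7 and C7 is double-bonded to C4. In both reactions a new carbon-carbon bond, C5-C4, forms between the two ends of the chain, and O2-C9 breaks. C6-O2 rises to a double bond, C9-C7 rises to a double bond, C5-C6 drops to a single bond and C7-C4 drops to a single bond. The one group that is changed sits on C4, an atom that gains a bond: a tert-butoxy group, attached through its oxygen, in the tert-butoxy member, and a cyanomethyl group, attached through its methylene carbon, in the cyanomethyl member. No bond of that group is drawn as forming or breaking. Each product is an aldehyde, with C6 and O2 as its carbonyl group, linked through C5 to C4, and C4 also bears a hydrogen and a vinyl group made of C7 and C9.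

The kind of energy and the level stay the same throughout: electronic energy, at B3LYP-D3(BJ)/def2-SVP; no lower barrier is named where the two lie within 1.0 kcal/mol; no structure is optimised anew in the solvent model: the geometries are the gas-phase ones; a barrier means, for both members, the height above the reactant at its lowest located minimum.

The tert-butoxy member's barrier stands at 27.1 kcal/mol and the cyanomethyl member's at 27.8 kcal/mol in the gas phase; the gap, 0.7 kcal/mol, is too close to call.

In a conductor-like polarizable continuum model of acetonitrile one finds a barrier of 24.5 kcal/mol for the tert-butoxy member and of 26.3 kcal/mol for the cyanomethyl member; the gap is 1.8 kcal/mol, and the lower barrier is the tert-butoxy member's.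

The tert-butoxy member's barrier moves by -2.6 kcal/mol from the gas phase to the conductor-like model of acetonitrile, the cyanomethyl member's by -1.5 kcal/mol; the cyanomethyl member's barrier less the tert-butoxy member's makes a gap of +0.7 kcal/mol before the change and of +1.8 kcal/mol after, a move of 1.1 kcal/mol.

With 1,479 pairs of 1,517 reactions of this class counted, 1.3 kcal/mol is the median size of a barrier's move and 0.4 kcal/mol that of a gap's; eight of ten gaps move by 1.0 kcal/mol or less; among the 855 pairs with a called gap in the gas phase the order is the same in the conductor-like model of acetonitrile for 730, the other way round for 1 and too close to call for 124; this pair is among those counted.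

For a further pair of this class, take the gap in the gas phase as the estimate of the gap in the conductor-like model of acetonitrile, usually to within 1.0 kcal/mol; a single barrier is another matter: its median move, 1.3 kcal/mol, is at least twice the gap's, 0.4 kcal/mol; these numbers leave aside how near the continuum model comes to the truth.

Here the gap moves by 1.1 kcal/mol and so lies beyond the 1.0 kcal/mol that eight of ten keep; the order of the two is too close to call in the gas phase and called in the conductor-like model of acetonitrile, with the tert-butoxy member the lower.

How often such an estimate holds was counted on some computed cases of the class; for further cases it may hold less often.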